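What bonds have to be made and broken, atom by atom, in `c1coc(-[c:3]2[n:2][n:9][cH:8][n:1][n:11]2)n1.[CH:4]#[CH:5]>>c1coc([C@@:3]23[N:2]=[N:9][C@@H:8]([N:1]=[N:11]2)[CH:4]=[CH:5]3)n1`? As drawn, from left to right, this step is a Diels-Alder reaction of an azine with an alkyne. Two bonds are new on the product side: C8-C4 forms, and C3-C5 forms. Is anything lost outright? In the drawing, no bond breaks. You do see bond orders change. C4-C5 drops from a triple bond to a double bond. C8-N1, C8-N9, N2-C3 and N11-C3 each drop to a single bond, while N1-N11 and N9-N2 each rise to a double bond. What are the molecules on the left? One is a tetrazine, a six-membered ring of four nitrogens and two carbons, and the other is acetylene. The tetrazine carbons are C3 and C8. C8 carries a hydrogen, and C3 carries an oxazole ring, attached through the oxazole carbon that lies between its oxygen and its nitrogen. C4 and C5 each carry a hydrogen. And on the right? You have one bicyclic molecule, with C3 and C8 as bridgeheads, linked by three bridges of two atoms each: N2 and N9, N11 and N1, C5 and C4. C3 has the neighbours N2, N11, C5 and the oxazole carbon; C8 has N9, N1, C4 and its hydrogen. One set of geometries, optimised at B3LYP-D3(BJ)/def2-SVP, serves both levels; the energies are electronic, in the gas phase; a reaction energy is the difference between the separate, relaxed molecules of the two sides. This step's reaction energy reads -41.1 kcal/mol at M06-2X/def2-TZVP and -43.7 kcal/mol at ωB97M-V/def2-TZVP: the reaction energy shifts by -2.6 kcal/mol. For this class (182 counted steps), the same change of level shifts the reaction energy by -3.1 kcal/mol in the median, by -4.0 kcal/mol to -2.2 kcal/mol in eight of ten; among those counted, this step lies inside that span. Given a further step of the class, the estimate of the reaction energy at ωB97M-V/def2-TZVP is the value at M06-2X/def2-TZVP less 3.1 kcal/mol; 0.9 kcal/mol is the margin (how far that span reaches from its median); such a margin covers the move from one level to the other and says nothing of the error left at the second. On this step: -41.1 kcal/mol less 3.1 kcal/mol gives -44.2 kcal/mol, where ωB97M-V/def2-TZVP gives -43.7 kcal/mol; the two values lie 0.5 kcal/mol apart, inside the margin; without the median shift the two values lie 2.6 kcal/mol apart.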